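Student: I have a five-membered ring with two charged nitrogens and a small alkyne. What happens when they meet, and how do the new bonds appear?

Tutor: Let us start with what the drawing tells us, and take it slowly. Here is the reaction, with the reacting atoms labelled: `O=C1CC[N+:4](=[CH2:8])[N-:1]1.CC(=O)[C:2]#[CH:6]>>CC(=O)[C:2]1=[CH:6][N:1]2C(=O)CC[N:4]2[CH2:8]1`

The left partner is a five-membered ring that holds a carbonyl group, two methylene groups and two nitrogens. The nitrogens are neighbours, N1 and N4. N1 bears a formal negative charge, and its other neighbour in the ring is the carbonyl carbon. N4 bears a formal positive charge, and outside the ring it carries C8, a methylene end joined to N4 by a double bond. The right partner is a short alkyne. C2 carries the acetyl group, C6 carries a hydrogen, and C2-C6 is the triple bond.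

Now look at the right-hand side of the drawing. C8 is bonded to C2 and N1 is bonded to C6, so two bonds form, C8-C2 and N1-C6. C8-N4 drops to a single bond, and C2-C6 is drawn there as a double bond. The drawn product has two five-membered rings that share a nitrogen-nitrogen bond.

As drawn, from left to right, this step is a 1,3-dipolar cycloaddition of an azomethine imine to an alkyne.

What the drawing leaves open is the height of the way and the order in which the bonds appear. A word on the numbers to come: unless something else is named, an energy here is an electronic energy at B3LYP-D3(BJ)/def2-SVP in the gas phase and a barrier is counted from the complex of the two partners. Likewise, bond orders are Wiberg bond orders in the IAO basis.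

Now watch C8 and C2, and N1 and C6. In the calculation, 1% into the stretch of the path in which the bonds change, the electronic energy at B3LYP-D3(BJ)/def2-SVP in the gas phase stands at 5.7 kcal/mol above the complex of the two partners; C8-C2 is 2.83 Å long (bond order 0.04), N1-C6 is 2.49 Å long (0.08).

How high is the transition state? The calculation finds a barrier that comes to 12.4 kcal/mol in electronic energy above the complex of the two partners at B3LYP-D3(BJ)/def2-SVP in the gas phase, and beside it stands a barrier that comes to 13.7 kcal/mol in electronic energy above the complex of the two partners at ωB97M-V/def2-TZVP//B3LYP-D3(BJ)/def2-SVP in the gas phase.

Where on the path does the transition state lie? The transition state is reached at 33% of the stretch of the path in which the bonds change.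

How far have the bond changes come by then? Judged by how far the bond changes have come at the transition state, 28% on average (under 40% early, over 60% late), the transition state is early; the per cent of the stretch says where it lies on the way, which is another measure.

Which of the two new bonds, C8-C2 or N1-C6, has come further at that point? N1-C6 and C8-C2 are about equally far along at the transition state.

And along the path, do N1-C6 and C8-C2 change one after the other or together? Along the path N1-C6 and C8-C2 change together. Bond by bond, N1-C6 has made half of its change by 46% of the stretch of the path in which the bonds change, and C8-C2 has made half of its change by 47% of that stretch. The path has a single stage.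

Return now to C8-C2 and N1-C6, the two new bonds. On the calculated path, 100% into the stretch of the path in which the bonds change, the electronic energy at B3LYP-D3(BJ)/def2-SVP in the gas phase stands at 39.6 kcal/mol below the complex of the two partners; C8-C2 is 1.52 Å long (bond order 0.98), N1-C6 is 1.42 Å long (1.07). At 100% of that stretch the path is not yet at its end: the energy there lies 17.6 kcal/mol above the minimum at the product end of the path. For the step as drawn, the calculation finds a reaction energy that comes to -57.2 kcal/mol in electronic energy between the minima at the two ends of the path at B3LYP-D3(BJ)/def2-SVP in the gas phase.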